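I begin with the step itself: `[Au+:4]<-1(<-[C:1](C)#[C:2]1c1cn([C@@H]2C[C@H](OC2)CO)c(=O)nc1[NH2:5])<-[P:3](C(C)C)(C(C)C)C(C)C>>[Au:4](<-[P:3](C(C)C)(C(C)C)C(C)C)[C:2]1=[C:1](C)[NH2+:5]c2c1cn(c(=O)n2)[C@@H]1C[C@@H](CO)OC1`. By the drawing, C1-N5 forms, and Au4-C1 breaks. The step is the closure of a five-membered ring by a neighbouring heteroatom on a gold-bound alkyne. The whole is a cation with one charge, treated without a counterion. The energies and coordinates stem from OrbMol v2, which is a neural network potential. Arrows mark ligand atoms that lend electrons to the metal, and arrows from neighbouring carbons stand for one side-on hold. What sits on the metal? In the starting complex Au4 carries triisopropylphosphine. Its other partner is the alkyne C1-C2. This is one step of the cycle, from a complex treated as formed. C1 carries a methyl group. C2 joins the pyrimidinone ring. N5 is the amino group on the neighbouring ring carbon.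

The forecaster was given the drawing, the kind of step, the method and a note on the starting form, and no number. The forecaster took the phosphine as a strong donor that softened the cationic metal, yet left it able to polarise the triple bond, and judged its bulk too remote from the closure to matter much. It rated N5 a poor nucleophile, its lone pair being delocalised into the electron-poor pyrimidinone ring, and saw that N5 had to twist and pyramidalise to attack. It judged that the closure also forced N5 to reach C1 at a tight angle across the ring edge, and that the methyl group on C1 added a little hindrance while helping to carry positive charge. With no base present, it reasoned, the proton stayed on N5, leaving a fully charged ammonium beside an electron-poor ring. The new sigma bond from the metal to C2 repaid only part of that cost, and the forecaster judged the closure uphill, with a substantial barrier. It expected an uphill step to have a late saddle point, with the metal slid almost fully onto C2 and Au4-C1 stretched most of the way to a nonbonded distance.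

Now I turn to the calculation. OrbMol v2 approximates ωB97M-V/def2-TZVPD; a small network taught at this level on like steps corrected its electronic energies. Zero-point energy is left out of the electronic energies. Barriers are counted from the starting form, as gas-phase electronic energy, except where stated. I find a saddle point 20.1 kcal/mol above the start in electronic energy. The barrier is that of one starting conformer. The guess of 22.0 kcal/mol for the barrier in electronic energy ended up 1.9 kcal/mol too high. Counted from the start, the final form is 2.2 kcal/mol higher in electronic energy. For end minus start in electronic energy the forecast stood at 12.0 kcal/mol, 9.8 kcal/mol too high. Next I read 22.6 kcal/mol as the free energy of activation at 298 K and one atmosphere (Grimme's treatment of low modes). Thermal terms come from the uncorrected potential. The free energy of the step at 298 K comes to 7.3 kcal/mol.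

Now I check the atoms. C1-N5 moves from 2.23 Å in the transition structure to 1.53 Å at the end. The forecast of 1.85 Å for C1-N5 at the transition state came out 0.38 Å too short. Au4-C1 measures 2.89 Å at the saddle, against 2.28 Å at the start and 3.14 Å at the end. For Au4-C1 at the transition state the forecast came to 2.80 Å, 0.09 Å too short. Au4-C2 is 2.26 Å at the start, 2.10 Å at the saddle and 2.07 Å at the end. The angle Au4-C2-C1 reads 116° at the saddle, against 75° at the start and 134° at the end. C2-C1 is 1.23 Å at the start, 1.27 Å in the transition structure and 1.34 Å at the end. Au4-P3 measures 2.31 Å in the transition structure, against 2.32 Å at the start and 2.32 Å at the end. The angle P3-Au4-C2 is 170° at the transition state and 171° at the end.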